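What barrier and what kind of transition state belong to the step `C[Si:1](C)(C)[CH2:5][C:3](C1OCCO1)=[O:7]>>C[Si:1](C)(C)[O:7][C:3](C1OCCO1)=[CH2:5]`, taken as drawn?

The forecaster's first thought on seeing the structures was that silicon should travel across the frame of C5, C3 and O7. As drawn, from left to right, this step is a 1,3-shift of a silyl group from carbon to oxygen. The drawing names the atoms of that frame. In the reactant, C5 is a methylene carbon that carries the trimethylsilyl group and is joined to the carbonyl carbon C3, and C3 bears O7 as its carbonyl oxygen. The remaining substituent of the ketone is a five-membered ring with two oxygen atoms, and this ring comes through the step as drawn. In the product, silicon sits on O7 and C5 has become a methylene end. For silicon, two bonds are at stake: Si1-C5 breaks and Si1-O7 forms. In the same step, C5-C3 rises to a double bond and C3-O7 drops to a single bond.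

The forecaster pictured silicon with five neighbours, C5 on its way out and O7 on its way in. It reasoned that silicon would accept such a fifth neighbour relatively well. The forecaster argued that the tight ring of the transition state and the loss of the silicon-carbon bond would both cost energy. It concluded that the ease of this expansion at silicon would repay only part of that cost. The forecaster thought that trading the silicon-carbon bond for a much stronger silicon-oxygen bond would release energy over the step. Given that release of energy, the forecaster concluded that the transition state would be early. The forecaster expected the silicon-carbon bond to be stretched from its normal length at the transition state. It expected the silicon-oxygen bond to stand somewhat longer there than in the product.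

The calculation now takes these questions one at a time, beginning with the bond that silicon leaves. The path starts from Si1-C5 at 1.93 Å at the reactant end of the path. The optimised structure between the two ends has Si1-C5 at 2.29 Å at the transition state; the forecast of 2.30 Å for Si1-C5 is 0.01 Å longer than the calculated value and counts as a hit. A single imaginary frequency of 439i cm-1 marks this structure as a saddle point. The bond to oxygen finishes with Si1-O7 at 1.70 Å at the product end of the path. The saddle structure has Si1-O7 at 2.03 Å at the transition state. The forecast of 2.00 Å for Si1-O7 is 0.03 Å shorter than the calculated value and counts as a hit.

The next question is the height of the climb. Energies are given in electronic energy at PBE0-D3(BJ)/def2-TZVP//B3LYP-D3(BJ)/def2-SVP in the gas phase, unless something else is named, and a barrier is counted from the reactant at its lowest located minimum. Across the whole step, the calculation arrives at a reaction energy in electronic energy between the separate, relaxed molecules of the two sides at PBE0-D3(BJ)/def2-TZVP//B3LYP-D3(BJ)/def2-SVP in the gas phase that comes to -9.2 kcal/mol. For the climb itself, keeping the structures of the saddle point and of the minima on both sides as B3LYP-D3(BJ)/def2-SVP gave them, the barrier in electronic energy above the reactant at its lowest located minimum in the gas phase is 37.2 kcal/mol at B3LYP-D3(BJ)/def2-SVP, 35.3 kcal/mol at B3LYP-D3(BJ)/def2-TZVP, 37.4 kcal/mol at M06-2X/6-311+G(d,p), 36.0 kcal/mol at PBE0-D3(BJ)/def2-SVP and 33.5 kcal/mol at PBE0-D3(BJ)/def2-TZVP. The blind forecast of 31.0 kcal/mol for the barrier in electronic energy above the reactant at its lowest located minimum at PBE0-D3(BJ)/def2-TZVP//B3LYP-D3(BJ)/def2-SVP in the gas phase lies 2.5 kcal/mol under the calculated value. As for the medium, going from the gas phase to the SMD (solvation model based on density) continuum model of acetonitrile at B3LYP-D3(BJ)/def2-SVP, in electronic energy, moves the barrier, counted from the reactant at its lowest located minimum, by 0.1 kcal/mol, which counts as about the same. Going from the gas phase to the SMD (solvation model based on density) continuum model of toluene at B3LYP-D3(BJ)/def2-SVP, in electronic energy, moves the barrier, counted from the reactant at its lowest located minimum, by 0.1 kcal/mol, which counts as about the same.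

The last question concerns the charges and the bonds at the saddle structure. Charges are IAO charges and bond orders are Wiberg bond orders in the IAO basis, at B3LYP-D3(BJ)/def2-SVP. The reacting atoms start with Si1 with a charge of 1.12 e at the reactant end of the path, C5 with a charge of -0.57 e and O7 with a charge of -0.40 e. The saddle structure carries Si1 with a charge of 1.20 e at the transition state, C5 with a charge of -0.52 e and O7 with a charge of -0.51 e. Around silicon the calculation has a bond order of 0.37 for Si1-O7 and a bond order of 0.36 for Si1-C5. The frame of the three atoms carries a bond order of 1.39 for C5-C3 and a bond order of 1.39 for C3-O7. Si1-O7 has made 49% of its change in bond order. Si1-C5 has made 55% of its change in bond order. On average the two forming and breaking bonds stand at 52% of their change in bond order, and the structure has a synchronicity of 0.93 at the transition state. Along the path the bonds change in one stage. As for the position of the transition state along the path, the blind forecast that the transition state would be early does not hold: this is a central transition state.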